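Here are today's two starting molecules, `CC1([CH3:10])C[NH:6][C:9]1=O` for the first reaction and `c1c[nH:4][cH:2][c:7]1[CH3:12]` for the second reaction. Take the first of them and walk around it with me. You have a ring of four atoms: a methylene carbon, the nitrogen N6, the carbonyl carbon C9 and a quaternary carbon that joins back to C9. Nitrogen and carbonyl carbon are bonded to each other, and the ring is a cyclic amide, a four-membered lactam. N6 carries one hydrogen. The quaternary carbon carries two methyl groups. The notation names one of them as C10, and we will call one of its hydrogens H10; the other methyl group has no label, and none of its bonds changes. Nothing in this molecule bears a formal charge.

The second starting molecule is a pyrrole with one methyl group on it. Its ring has five atoms: the nitrogen N4, which carries a hydrogen, the ring carbon C2 bonded to N4, the ring carbon C7 bonded to C2, and two unlabelled ring carbons that close the circle back to N4. C2 and both unlabelled carbons each hold one hydrogen. C7 holds no hydrogen; it carries the methyl carbon C12. Again there is no formal charge, and here you find no carbonyl group at all.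

Now cross the arrows. The first reaction ends at `C[C@@]1(C[NH2:6])[C:9](=O)[CH2:10]1`. What has become of the lactam? Its ring is gone. N6-C9 breaks, and the amide link with it. C10-H10 breaks and N6-H10 forms: the hydrogen H10 passes from the methyl carbon to the nitrogen. C10-C9 forms, and the carbon that was a methyl group is now a ring methylene. You now read a ring of three atoms, made of C9, C10 and the quaternary carbon, with the carbonyl group still on C9. The product is a cyclopropanone. The quaternary carbon bears the unlabelled methyl group and an aminomethyl arm. That arm is the old ring methylene with N6 on its end, and N6 now carries two hydrogens, the former H10 among them: a primary amine where the amide nitrogen stood. The quaternary carbon, with two identical methyl groups at the start, is a stereocentre at the end. Two bonds form and two break, and at the saddle point the reacting atoms form a ring of four atoms.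

The second reaction ends at `C1=[C-:7][C@@H:2]([CH3:12])[NH:4][CH+]1`. C12-C7 breaks and C12-C2 forms: the methyl group passes from C7 to its ring neighbour C2. C2 now holds the methyl group, its hydrogen, N4 and C7, four different partners, and it is a stereocentre. C7-C2 drops to a single bond. C7 is left with a double bond to an unlabelled ring carbon, the one carbon-carbon double bond in the ring, and it bears a formal negative charge. The other unlabelled carbon, bonded to N4, bears a formal positive charge. The two charges cancel, and the molecule stays neutral. The ring keeps its five atoms, and N4 keeps its hydrogen. Here one bond forms and one breaks, and at the saddle point three of the four named atoms form a ring, with a changing bond outside it.

Put the two drawings side by side. Each takes one neutral molecule to one neutral isomer: every atom on the left of the arrow is there on the right. Each ends with a stereocentre in a ring that had none at the start. Each has a group on the move: a hydrogen in the first reaction, a methyl group in the second. Count the atoms other than hydrogen and you get seven in the first reaction and six in the second. In the first reaction a ring of four atoms gives way to a ring of three and the carbonyl group remains; in the second reaction the ring stays at five atoms and two formal charges appear. The first reaction's molecule carries oxygen, the second's does not.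

Compare the two lists of changing bonds: one or more of the bonds that form or break in the first reaction end at a hydrogen atom, in the second reaction none does; both start from one molecule and end as one; the two are paired because their electronic barriers lie within 5.0 kcal/mol, their heavy atoms within three, they share no molecule and are not of one class.

The level is ωB97M-V/def2-TZVP on geometries from B3LYP-D3(BJ)/def2-SVP in the gas phase throughout; each barrier is counted from the minimum at the reactant end of the path. Temperature 298.15 K; zero-point and thermal terms from a frequency calculation at B3LYP-D3(BJ)/def2-SVP. Go back to the lactam, with its amide link opening and its new ring of three atoms closing. The first reaction's barrier in kcal/mol: electronic energy 87.9; with zero-point energy 84.2; enthalpy 83.9; free energy (harmonic, 1 atm) 84.6; free energy (low modes after Grimme, 1 M) 84.6. For the second reaction, in kcal/mol: 87.3 in electronic energy, 85.3 with zero-point energy, 85.1 as an enthalpy, 85.7 as a free energy (harmonic, 1 atm), 85.6 as a free energy (low modes after Grimme, 1 M).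

Each drawing has one molecule on the left of its arrow. From 1 atm to 1 M neither free-energy barrier moves: in each reaction one species becomes one saddle point. What is left of the last step once the standard state is set aside, about -0.1 in the first reaction and about -0.1 kcal/mol in the second, is the low modes' treatment after Grimme.

In electronic energy and in free energy (low modes after Grimme, 1 M) alike the two barriers lie within 1.0 kcal/mol of each other. Zero-point energy changes the first reaction's barrier less the second's by -1.7, the step to enthalpy by -0.1, the step to free energy by +0.1 and the last step by +0.1 kcal/mol: -1.6 kcal/mol in all, from +0.6 kcal/mol in electronic energy to -1.0 kcal/mol in free energy (low modes after Grimme, 1 M); a plus raises the first reaction's barrier against the second's. No other step moves the gap as far as zero-point energy does; among pairs of this kind (a hydrogen at the changing bonds in one reaction alone; both from one molecule to one) drawn as this one is, computed alike, in which one step leads at all, it is that step in 74 of every 100. Adding zero-point energy moves the first reaction's barrier by -3.7 and the second reaction's by -2.0 kcal/mol: the first reaction's step is the lower by 1.7 kcal/mol.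

C10-H10 sits in a methyl group, on the ring carbon next to the carbonyl carbon C9, outside the lactam ring as drawn. In the calculation, the first reaction has nine modes above 2,500 cm-1 in the reactant and eight at the saddle point; the second has seven and seven; in both the first count equals the number of bonds to hydrogen atoms; the first reaction has one such mode fewer at its saddle point and one bond to hydrogen that breaks, C10-H10; the second reaction has none fewer and none that breaks. With stretches of the bonds to hydrogen on one side and everything else on the other, the first reaction's zero-point step has -4.5 from the modes above 2,500 cm-1 and +0.8 kcal/mol from all other modes together, the second's 0.0 and -2.0 kcal/mol: the part of the modes above 2,500 cm-1 is the lower in the first reaction, by 4.5 kcal/mol. Our pair has a hydrogen on the move in the lactam and a methyl group on the move in the pyrrole: the zero-point step is the lower where a hydrogen is among the atoms whose bonds form or break, as in 79 of 100 pairs of this kind; here every pair of the kind is counted, whichever step leads, and only the two zero-point steps are compared. The modes above 2,500 cm-1 are the stretches of the bonds to hydrogen; in the first reaction the hydrogen whose bond breaks has no such stretch at the saddle point, and that stretch's zero-point energy comes off the barrier; the modes above 2,500 cm-1 put 4.5 kcal/mol between the two zero-point steps, and all other modes together take back 2.8 kcal/mol of it.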